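Two bonds have to be made in `CC(=O)[C:7]#[N+:3][S-:5].[CH2:4]=[O:2]>>CC(=O)[C:7]1=[N:3][S:5][O:2][CH2:4]1`: C7-C4 forms, and S5-O2 forms. The step drawn here, read from left to right, is a 1,3-dipolar cycloaddition of a nitrile sulfide to a carbonyl group. This way round is computed here as a rival to the other one; whether partners of these two kinds take it in an experiment is not said here.

Now read the drawing with me, atom by atom. On the left you have `CC(=O)[C:7]#[N+:3][S-:5]`, in which C7 carries the acetyl group and is triply bonded to N3. N3 bears the formal plus charge, and S5, attached to N3 alone, bears the formal minus charge. Its partner is `[CH2:4]=[O:2]`, where C4 carries two hydrogens and a double bond to O2. On the right stands `CC(=O)[C:7]1=[N:3][S:5][O:2][CH2:4]1`, and you can count a five-membered ring in it, with the acetyl group still attached. Walk round that ring and you meet C7, N3, S5, O2 and C4 in turn, and C4 is joined back to C7. The formal charges are gone from the drawing.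

The drawing has nothing that must break, but two drawn bonds change. C4-O2 drops to a single bond. C7-N3 is drawn triple on the left and double on the right.

That is all you need from the structures, so let us walk the path from the reactant end. One convention for you: energies are given in electronic energy at B3LYP-D3(BJ)/def2-SVP in the gas phase, unless something else is named, and a barrier is counted from the complex of the two partners. The bond orders are of Wiberg's kind, in the IAO basis and the charges are IAO charges. The path has a single stage.

Keep your eye on the pairs C7-C4 and S5-O2: in the calculation, 1% into the stretch of the path in which the bonds change, the electronic energy at B3LYP-D3(BJ)/def2-SVP in the gas phase stands at 7.4 kcal/mol above the complex of the two partners; C7-C4 is 2.55 Å long (bond order 0.06), S5-O2 is 2.94 Å long (0.04).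

Where does the transition state lie? The transition state lies at 44% of the stretch of the path in which the bonds change.

How high is it? The climb comes out as a barrier of 15.4 kcal/mol in electronic energy above the complex of the two partners at B3LYP-D3(BJ)/def2-SVP in the gas phase. Right beside it stands a barrier of 18.3 kcal/mol in electronic energy above the complex of the two partners at ωB97M-V/def2-TZVP//B3LYP-D3(BJ)/def2-SVP in the gas phase.

By bond order, what kind of transition state is this? The two forming bonds have made 36% of their change in bond order at the transition state, on average: by that measure (under 40% early, over 60% late) it is early; where it lies on the way, in per cent of the stretch, is another measure.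

Remember what each carbon brings: C7 carries the acetyl group, and C4 carries only its two hydrogens.

Take the same two pairs, C7-C4 and S5-O2, once more: on the computed path, 96% into the stretch of the path in which the bonds change, the electronic energy at B3LYP-D3(BJ)/def2-SVP in the gas phase stands at 9.0 kcal/mol below the complex of the two partners; C7-C4 is 1.53 Å long (bond order 0.96), S5-O2 is 1.98 Å long (0.76). Mind you, the point at 96% of that stretch is not the path's end: its energy stands 8.3 kcal/mol above the minimum at the product end of the path. For the step as drawn, the calculation gives a reaction energy in electronic energy between the minima at the two ends of the path at B3LYP-D3(BJ)/def2-SVP in the gas phase that comes to -17.3 kcal/mol. B3LYP-D3(BJ)/def2-SVP puts this step's reaction energy too high: on the same geometries ωB97M-V/def2-TZVP gives -31.2 kcal/mol.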